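The 4-pyridyl member, as drawn: `[BH3-:1][NH3+:8].CC(C)(c1ccncc1)[CH:5]=[O:6]>>[BH2:1][NH2:8].CC(C)(c1ccncc1)[CH2:5][OH:6]`. The 2-furyl member, as drawn: `[BH3-:1][NH3+:8].CC(C)(c1ccco1)[CH:5]=[O:6]>>[BH2:1][NH2:8].CC(C)(c1ccco1)[CH2:5][OH:6]`. The pair shown is made of two reactions of a single class: each time, from left to right as drawn, a transfer of two hydrogens from an amine borane to a carbonyl group.

One change between the two: the ring. The 4-pyridyl member carries a six-membered ring with one nitrogen, attached through the carbon opposite that nitrogen; the 2-furyl member carries a five-membered ring with one oxygen, attached through the carbon next to that oxygen. Left-hand side, both members: the amine borane, with B1 bonded to N8, H1 on B1 and H8 on N8, plus an aldehyde whose C5 is double-bonded to O6. Right-hand side, both members: B1 and N8 with two hydrogens on each and no formal charges, plus a primary alcohol in which C5 carries the former H1 and O6 carries the former H8. New on the right: H1-C5 and H8-O6. Gone from the left: B1-H1 and H8-N8. C5-O6 drops to a single bond. On both sides the ring hangs on the carbon next to C5, the one holding the two methyl groups, which puts it two bonds from C5 and three from O6.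

Either member's reaction energy is a difference between the separate, relaxed molecules of the two sides: right-hand side less left-hand side; reaction energies are ranked with their signs, the more negative being the lower, and not ranked at 1.0 kcal/mol or less apart; the level B3LYP-D3(BJ)/def2-SVP and electronic energy are common to the four reaction energies; the same structures, those optimised in the gas phase, are used in both media. In the gas phase, -22.7 kcal/mol is computed as the reaction energy of the 4-pyridyl member, -23.9 kcal/mol as that of the 2-furyl member; the difference comes to 1.2 kcal/mol, and the lower value belongs to the 2-furyl member. The reaction energies in a conductor-like polarizable continuum model of toluene are -16.7 kcal/mol (the 4-pyridyl member) and -17.6 kcal/mol (the 2-furyl member); with a difference of 0.9 kcal/mol no lower member is named. The difference, the 2-furyl member's reaction energy less the 4-pyridyl member's, is what a formal exchange would cost or give: the 2-furyl member's reaction forwards together with the 4-pyridyl member's backwards. From the gas phase to the conductor-like model of toluene, +6.0 kcal/mol is the shift of the 4-pyridyl member's reaction energy and +6.3 kcal/mol that of the 2-furyl member's; with its sign, the difference is -1.2 kcal/mol before and -0.9 kcal/mol after the change, 0.3 kcal/mol apart. In this class, where 275 pairs of 255 reactions are counted, this change of medium shifts a reaction energy by 5.8 kcal/mol and the difference within a pair by 0.4 kcal/mol, median sizes; in eight pairs out of ten the difference changes by at most 0.7 kcal/mol; ranking is possible in the gas phase for 200 pairs: in the conductor-like model of toluene the ranking comes out the same in 192, opposite in none, too close to call in 8; this pair is one of the pairs counted for the class. In the case of one more pair from this class, the difference in the gas phase is kept as the estimate in the conductor-like model of toluene, with 0.7 kcal/mol either way covering eight cases out of ten; the lower member stays the lower in 192 of 200 pairs that can be ranked; single reaction energies are shifted at least twice as much, 5.8 kcal/mol against 0.4 kcal/mol in the median; the counts compare one setting with the other and give no verdict on the continuum model. This pair: a change of 0.3 kcal/mol in the difference, within the 0.7 kcal/mol that covers eight pairs in ten; the 2-furyl member lies lower in the gas phase, while in the conductor-like model of toluene no lower member can be named.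

How often such an estimate holds was counted on some computed cases of the class; for further cases it may hold less often.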